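As a bench chemist I begin with what sits around the reacting atoms in `Clc1cccc([C:2]#[N+:7][O-:4])c1.[CH:6]#[CH:3]>>Clc1cccc(-[c:2]2[n:7][o:4][cH:3][cH:6]2)c1`. C2 carries a benzene ring, and that ring has a chlorine at the meta position. The chlorine is bonded to none of the reacting atoms. C2 is also bonded to N7, which has a formal plus charge, and N7 is bonded to O4, which has a formal minus charge. On the other partner, C3 and C6 are joined by a triple bond and carry one hydrogen each, with no other group on either carbon.

As drawn, from left to right, this step is a 1,3-dipolar cycloaddition of a nitrile oxide to an alkyne.

Two bonds form, C2-C6 and O4-C3. The product has a new five-membered ring made of C2, N7, O4, C3 and C6. At the saddle point, the reacting atoms form a ring of five atoms. The calculation located this saddle point and the minima on both sides at B3LYP-D3(BJ)/def2-SVP, and each other level here is a single-point energy on those structures. That leaves three things I want to know. How high is the barrier? How far does that number differ from level to level? How much energy separates the two sides of the reaction?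

One convention comes before any numbers: unless something else is named, an energy here is an electronic energy at B3LYP-D3(BJ)/def2-SVP in the gas phase and a barrier is counted from the separated molecules.

The shifts come first, starting with a change of basis set alone. In electronic energy in the gas phase, the change from B3LYP-D3(BJ)/def2-SVP to B3LYP-D3(BJ)/def2-TZVP//B3LYP-D3(BJ)/def2-SVP raises the barrier, counted from the separated molecules, by 2.0 kcal/mol. The next level keeps that basis set and brings in another functional. In electronic energy in the gas phase, the change from B3LYP-D3(BJ)/def2-SVP to PBE0-D3(BJ)/def2-TZVP//B3LYP-D3(BJ)/def2-SVP raises the barrier, counted from the separated molecules, by 1.6 kcal/mol. The remaining level differs in both functional and basis set. In electronic energy in the gas phase, the change from B3LYP-D3(BJ)/def2-SVP to M06-2X/6-31G(d)//B3LYP-D3(BJ)/def2-SVP raises the barrier, counted from the separated molecules, by 3.3 kcal/mol.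

So what are the barriers themselves? The level of the structures gives a barrier of 10.2 kcal/mol at B3LYP-D3(BJ)/def2-SVP in the gas phase, in electronic energy, above the separated molecules. With the change of basis set, the calculation gives a barrier of 12.2 kcal/mol at B3LYP-D3(BJ)/def2-TZVP//B3LYP-D3(BJ)/def2-SVP in the gas phase, in electronic energy, above the separated molecules. With the other functional on that basis set, the figure is a barrier of 11.8 kcal/mol at PBE0-D3(BJ)/def2-TZVP//B3LYP-D3(BJ)/def2-SVP in the gas phase, in electronic energy, above the separated molecules. The remaining level closes the list with a barrier of 13.5 kcal/mol at M06-2X/6-31G(d)//B3LYP-D3(BJ)/def2-SVP in the gas phase, in electronic energy, above the separated molecules.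

Now the two ends of the step, taken in the same order. The level of the structures has a reaction energy of -83.0 kcal/mol at B3LYP-D3(BJ)/def2-SVP in the gas phase, in electronic energy, between the separate, relaxed molecules of the two sides. Next comes a reaction energy of -77.2 kcal/mol at B3LYP-D3(BJ)/def2-TZVP//B3LYP-D3(BJ)/def2-SVP in the gas phase, in electronic energy, between the separate, relaxed molecules of the two sides. The third entry is a reaction energy of -87.1 kcal/mol at PBE0-D3(BJ)/def2-TZVP//B3LYP-D3(BJ)/def2-SVP in the gas phase, in electronic energy, between the separate, relaxed molecules of the two sides. The list ends with a reaction energy of -90.6 kcal/mol at M06-2X/6-31G(d)//B3LYP-D3(BJ)/def2-SVP in the gas phase, in electronic energy, between the separate, relaxed molecules of the two sides.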